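`[H]/[N:5]=[N+:3](\[CH-:1]C)[CH2:7]C`

Three neighbours sit on the reacting nitrogen N3 as drawn: N5, double-bonded to it and carrying one hydrogen; C1, a carbon with one hydrogen and a methyl group; and C7, the methylene end of an ethyl group. The whole step is `[H]/[N:5]=[N+:3](\[CH-:1]C)[CH2:7]C>>[H]/[N:5]=[N:3]\[CH:1](C)[CH2:7]C`. A carbon-carbon bond forms and a carbon-nitrogen bond breaks: this step and the other members of its class, steps that start from one molecule, taken from a public data set and computed anew, share this pattern of bonds. The class takes in which changing bonds share an atom and leaves out all else in a structure; in size the members go up to 10 non-hydrogen atoms.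

The starting material is a single neutral molecule with two formal charges side by side: plus on N3 and minus on C1. C1 has just three bonds as drawn, to N3, to its methyl carbon and to its hydrogen, and C7 has its methyl carbon and two hydrogens beside its bond to N3. The new bond C1-C7 forms and C7-N3 breaks, so the ethyl group leaves the nitrogen and ends up on the neighbouring carbon. At the saddle point C1, C7 and N3 form a ring of three atoms, and N5 lies outside it. In the product C1 bears four neighbours: N3, a hydrogen, the methyl group and the ethyl group. N3 now has N5 and C1 as its two neighbours, both formal charges are gone, and the four carbons make one chain joined to nitrogen through C1.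

Both barriers are electronic energies in the gas phase, counted from the minimum at the reactant end of the path, on geometries from B3LYP-D3(BJ)/def2-SVP. This step's barrier reads 58.5 kcal/mol at B3LYP-D3(BJ)/def2-SVP and 59.5 kcal/mol at ωB97M-V/def2-TZVP, a move by +1.0 kcal/mol. Among the 155 steps of its class computed alike the median move is +0.3 kcal/mol; between -5.1 kcal/mol and +6.3 kcal/mol lie eight of ten: this step lies inside that span. A small median move, +0.3 kcal/mol: the allowance is what to mind; for a next step computed alike expect the barrier at ωB97M-V/def2-TZVP within 6.0 kcal/mol of its barrier at B3LYP-D3(BJ)/def2-SVP plus the class's median: the sum lay that near in eight of ten or more of the steps counted. Two distances for this step: 1.0 kcal/mol between its barriers at B3LYP-D3(BJ)/def2-SVP and at ωB97M-V/def2-TZVP as they stand, 0.7 kcal/mol once the median is added (58.8 kcal/mol): the latter is within the allowance. The 155 steps counted include this step.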